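Bonds to make and break in `CC[C:9](=[O:3])/[C:1](Br)=[C:7](/C)[O:6][C:5](C)=O>>CC/[C:9]([O:3][C:5](C)=O)=[C:1](\Br)[C:7](C)=[O:6]`: O3-C5 has to form and O6-C5 has to break. That is one new bond and one lost, both at C5, the carbonyl carbon of the acetyl group. C5 keeps its methyl group and its doubly bonded oxygen, which carries no label; what changes is the oxygen it is tied to.

Now trace the atoms between those two oxygens. O3 is the ketone oxygen on C9, and O6 is the enol oxygen on C7. C9 is joined to C1, and C1 to C7, so O3, C9, C1, C7 and O6 make a chain of five atoms, with C5 moving from one end to the other.

Every link in that chain changes as well. O3-C9 drops to a single bond, and C9-C1 rises to a double bond. C1-C7 drops to a single bond, and C7-O6 rises to a double bond. So the ketone at C9 becomes an enol ester, and the enol ester at C7 becomes a ketone.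

Bookkeeping: the reactant is an ethyl ketone with the acetate on the carbon that bears the methyl group, and the product is a methyl ketone with the acetate on the carbon that bears the ethyl group. The ethyl group on C9 and the methyl group on C7 are what tell the two sides apart. C1 stands in the middle of the chain and carries its bromine on both sides of the arrow. As drawn, C9 and O6 stand on the same side of the C1-C7 double bond in the reactant, and O3 and C7 stand on the same side of the C9-C1 double bond in the product. No hydrogen changes place, and no formal charge appears on either side: one molecule in, one molecule out.

How high is the saddle point for this shift?

Each number in a solvent rests on single points at the gas-phase geometries, in electronic energy at B3LYP-D3(BJ)/def2-SVP, and is set against the gas phase; the barrier is counted from the minimum at the reactant end of the path; up to 0.5 kcal/mol counts as about the same. The shift of C5 from O6 to O3 comes out in the calculation with a barrier of 12.5 kcal/mol in the gas phase. In acetonitrile the conductor-like model raises the barrier by 0.2 kcal/mol and SMD lowers it by 0.4 kcal/mol: both count as about the same as in the gas phase. In toluene the conductor-like model raises the barrier by 0.1 kcal/mol and SMD lowers it by 0.4 kcal/mol: both count as about the same as in the gas phase. Acetonitrile and toluene leave the barrier about where the other does, 0.1 kcal/mol apart, both in the conductor-like model. Charges are IAO charges. The labelled atoms are O3, C9, C1, C7, O6 and C5 as drawn: O3-C5 forms, O6-C5 breaks, C9-C1 and C7-O6 rise to double bonds, and O3-C9 and C1-C7 drop to single bonds. The labelled atoms bear 0.15 e more charge, whatever its sign, at the transition state than at the reactant end of the path. Take 100 steps computed alike whose labelled atoms bear over 0.10 e more charge, signs aside, at the transition state: acetonitrile in the conductor-like model lowers the barrier in 64 of them, leaves it about the same in 20 and raises it in 16; this step is among the 20 with about the same barrier; in SMD acetonitrile leaves this step's barrier about the same.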